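The question is this: when the four-membered ring of `COC1=N[C@@H](c2c(F)c(F)c(F)c(F)c2F)C1` opens to an open chain, how high is the barrier on the way to the E-imine and on the way to the Z-imine, and what can be said of the two transition states?

What the two paths share comes first. The ring holds a nitrogen, a carbon with the methoxy group, a methylene carbon and a carbon with the pentafluorophenyl group. In the labels of `CO[C:8]1=[N:6][C@@H:4](c2c(F)c(F)c(F)c(F)c2F)[CH2:5]1>>CO[C:8](/[N:6]=[CH:4]/c1c(F)c(F)c(F)c(F)c1F)=[CH2:5]`, C8 carries the methoxy group, N6 is double-bonded to C8, C4 carries the pentafluorophenyl group and one hydrogen, and C5 is the methylene carbon joined to both C4 and C8. Reading across the arrow, one bond breaks: C5-C4 is lost. Three other bonds change their order as drawn. C5-C8 rises to a double bond. N6-C4 rises to a double bond. C8-N6 drops to a single bond. The chain then reads C5, C8, N6, C4 in a row. The ring has one double bond and the chain has two. C5 keeps its two hydrogens, C4 keeps its one, and the methoxy group stays on C8.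

The second reaction, `CO[C:8]1=[N:6][C@H:4](c2c(F)c(F)c(F)c(F)c2F)[CH2:5]1>>CO[C:8](/[N:6]=[CH:4]\c1c(F)c(F)c(F)c(F)c1F)=[CH2:5]`, has the same list of changing bonds, and its ring is drawn with the opposite configuration at the carbon that bears the pentafluorophenyl group. The rings as drawn are mirror images, and either enantiomer can take either path. The fork lies in the name of the product. C4 is a stereocentre in the ring and stands in a double bond in the chain. In the E-imine, C8 and the pentafluorophenyl group lie on opposite sides of N6-C4. In the Z-imine, they lie on the same side.

Two questions are open. Where on each path does the transition state stand, and how high is each barrier?

For the progress of the bonds, by bond order is meant the Wiberg bond order in the IAO basis, by charge the IAO charge, at B3LYP-D3(BJ)/def2-SVP. Each path is computed as one reaction step between ring and chain. As for the position of the saddle points, the transition state is central in both paths.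

Now the heights. Energies are given in electronic energy at ωB97M-V/def2-TZVP//B3LYP-D3(BJ)/def2-SVP in the gas phase, unless something else is named, and a barrier is counted from the reactant at its lowest located minimum. For the two barriers, from the E-imine path to the Z-imine path the barrier in electronic energy above the reactant at its lowest located minimum at ωB97M-V/def2-TZVP//B3LYP-D3(BJ)/def2-SVP in the gas phase goes up by 5.8 kcal/mol, from 37.3 kcal/mol to 43.1 kcal/mol. With both numbers in place, the E-imine path is favoured over the Z-imine path, of the paths computed.

What sets the two transition states apart? Start with the breaking bond C5-C4 and with the methylene carbon C5. The two paths are about the same in the share of its change in bond order that C5-C4 has made and the charge on C5, all at the transition state. The other end of the breaking bond is C4, the carbon that bears the pentafluorophenyl group and becomes the imine carbon. What charge does C4 carry on each path? The optimised saddle points show C4 with a charge of 0.04 e at the E-imine transition state and C4 with a charge of 0.06 e at the Z-imine transition state.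

Then the ends of the two paths. The E-imine and the Z-imine have the same bonds and differ in the placing of the groups at N6-C4. How do the two chains stand against the ring? The reaction energy in electronic energy between the separate, relaxed molecules of the two sides at ωB97M-V/def2-TZVP//B3LYP-D3(BJ)/def2-SVP in the gas phase on the Z-imine path, 8.9 kcal/mol, is higher than that on the E-imine path, 4.9 kcal/mol.

And what of the barriers at the level of the geometries? Finally, the barrier in electronic energy above the reactant at its lowest located minimum at B3LYP-D3(BJ)/def2-SVP in the gas phase on the E-imine path, 31.9 kcal/mol, is lower than that on the Z-imine path, 37.0 kcal/mol.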